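`COc1cccc(S[C:6]([O:2][CH2:4][CH:9]=[CH2:8])=[S:7])c1`

C6 carries three heteroatoms in the starting material: the doubly bonded S7, the oxygen O2, and a sulfur that bears a methoxyphenyl ring. O2 carries the allyl group, in which the methylene C4 is joined to C9, and C9 is joined by a double bond to the terminal C8. The reaction as drawn is `COc1cccc(S[C:6]([O:2][CH2:4][CH:9]=[CH2:8])=[S:7])c1>>COc1cccc(S[C:6](=[O:2])[S:7][CH2:8][CH:9]=[CH2:4])c1`.

Which bonds must change? S7-C8 forms and O2-C4 breaks. On the drawing, C6-O2 rises to a double bond and S7-C6 drops to a single bond, while C4-C9 rises to a double bond and C9-C8 drops to a single bond. The reacting atoms form a ring of six atoms at the transition state, in the boat form. As drawn, from left to right, this step is a concerted [3,3] rearrangement of an O-allylic thiono compound to the S-allylic thiolo compound.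

What should happen from these structures alone? The allyl group would be expected to move from O2 to S7 in one stage, through a single saddle point and with no intermediate. The forecaster argued that a weak thiocarbonyl double bond would be exchanged for a strong carbonyl double bond, so the step should be strongly exothermic and the saddle point should lie early. The forecaster reasoned that large, soft sulfur could begin to bond at long distance, so S7-C8 should change before O2-C4. The forecaster thought that the boat would add a penalty to the barrier.

Now to the calculation. What follows is electronic energy at B3LYP-D3(BJ)/def2-SVP in the gas phase wherever nothing else is named, with each barrier counted from the minimum at the reactant end of the path. The charges are IAO charges and the bond orders are of Wiberg's kind, in the IAO basis.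

On the climb, the bonds to look at are O2-C4 and S7-C8. 26% into the stretch of the path in which the bonds change, the electronic energy at B3LYP-D3(BJ)/def2-SVP in the gas phase stands at 23.7 kcal/mol above the minimum at the reactant end of the path; S7-C8 is 2.65 Å long (bond order 0.19), O2-C4 is 1.77 Å long (0.58).

Where does the transition state lie? The transition state lies at 35% of the stretch of the path in which the bonds change. How do O2-C4 and S7-C8 stand there? O2-C4 is further along than S7-C8 at the transition state. The blind forecast that the transition state would be early does not hold: judged by how far the bond changes have come at the transition state, 41% on average (under 40% early, over 60% late), the transition state is central; the per cent of the stretch says where it lies on the way, which is another measure.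

How high is the barrier? The calculation gives a barrier in electronic energy above the minimum at the reactant end of the path at ωB97M-V/def2-TZVP//B3LYP-D3(BJ)/def2-SVP in the gas phase that comes to 30.2 kcal/mol. The path itself carries a barrier in electronic energy above the minimum at the reactant end of the path at B3LYP-D3(BJ)/def2-SVP in the gas phase that comes to 25.0 kcal/mol. The blind forecast of 27.0 kcal/mol for the barrier in electronic energy above the minimum at the reactant end of the path at B3LYP-D3(BJ)/def2-SVP in the gas phase lies 2.0 kcal/mol over the calculated value and counts as a hit.

Do O2-C4 and S7-C8 change together or one after the other? O2-C4 reaches half of its change at 34% of the stretch of the path in which the bonds change, and S7-C8 reaches half of its change at 50% of that stretch. As for the sequence, the blind forecast that S7-C8 would change before O2-C4 along the path has the numbers leaning against it: they put O2-C4 ahead, though not by enough on every measure for a firm call. On the course of the path, the forecast that the path would run in one stage holds: along the path the bonds change in one stage.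

On the descent, the bonds to look at are again S7-C8 and O2-C4. 97% into the stretch of the path in which the bonds change, the electronic energy at B3LYP-D3(BJ)/def2-SVP in the gas phase stands at 4.2 kcal/mol above the minimum at the reactant end of the path; S7-C8 is 2.00 Å long (bond order 0.88), O2-C4 is 2.47 Å long (0.03).

The point at 97% of that stretch is not the path's end: its energy stands 18.3 kcal/mol above the minimum at the product end of the path. The step comes with a reaction energy in electronic energy between the minima at the two ends of the path at B3LYP-D3(BJ)/def2-SVP in the gas phase that comes to -14.1 kcal/mol.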